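Begin with the drawing, and ask what it settles: `N#Cc1ccc([C:4]#[N+:6][N-:3][C:1](C2CC2)=[O:5])cc1>>N#Cc1ccc(-[c:4]2[n:6][n:3][c:1](C3CC3)[o:5]2)cc1`. On the left, C4 carries a benzene ring with a cyano group para to it, and C4 is triply bonded to N6. N6 bears a formal positive charge, and N3 beside it a formal negative charge. C1 carries a cyclopropyl group and is doubly bonded to O5. The product holds a five-membered ring. C4-O5 is the new bond, and it closes that ring. C1-O5 drops to a single bond, C4-N6 drops to a double bond, and N3-C1 gains double-bond character.

As drawn, from left to right, this step is a ring closure of an N-acyl nitrile imine to a 1,3,4-oxadiazole.

The drawing settles connectivity and nothing about energy. What has to be known is how high the saddle point stands above the reactant. A second question is just as open: is that height one number, or does it depend on the kind of energy being asked for? A careful reader wants the terms stated before any value is accepted.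

The setting, unless another is named: electronic energy, ωB97M-V/def2-TZVP//B3LYP-D3(BJ)/def2-SVP, the gas phase, with a barrier measured from the reactant at its lowest located minimum.

On those terms, the climb to the saddle point comes out as a barrier of 5.6 kcal/mol at ωB97M-V/def2-TZVP//B3LYP-D3(BJ)/def2-SVP in the gas phase, in electronic energy, above the reactant at its lowest located minimum.

That value leaves the vibrations out, so what do they contribute? Zero-point energy is the term to test, and with it the calculation has a barrier of 5.2 kcal/mol at ωB97M-V/def2-TZVP//B3LYP-D3(BJ)/def2-SVP in the gas phase, in electronic energy with zero-point energy, above the reactant at its lowest located minimum.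

What about thermal terms? Enthalpy is the next kind to examine, and for it the step has a barrier of 4.6 kcal/mol at ωB97M-V/def2-TZVP//B3LYP-D3(BJ)/def2-SVP in the gas phase, in enthalpy, above the reactant at its lowest located minimum.

Free energy comes next, with every vibration still treated as harmonic, and here the step has a barrier of 6.5 kcal/mol at ωB97M-V/def2-TZVP//B3LYP-D3(BJ)/def2-SVP in the gas phase, in free energy (harmonic, 1 atm), above the reactant at its lowest located minimum.

Can the soft vibrations be trusted in that form? The treatment of low modes after Grimme places each vibration's entropy between that of a harmonic oscillator and that of a free rotor, nearer the rotor the softer the vibration, while zero-point energy and enthalpy stay harmonic. Under that treatment the step has a barrier of 6.0 kcal/mol at ωB97M-V/def2-TZVP//B3LYP-D3(BJ)/def2-SVP in the gas phase, in free energy (low modes after Grimme, 1 atm), above the reactant at its lowest located minimum.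

One convention remains to be checked, the standard state. On the molar scale the harmonic treatment gives a barrier of 6.5 kcal/mol at ωB97M-V/def2-TZVP//B3LYP-D3(BJ)/def2-SVP in the gas phase, in free energy (harmonic, 1 M), above the reactant at its lowest located minimum.

The Grimme treatment at that standard state gives a barrier of 6.0 kcal/mol at ωB97M-V/def2-TZVP//B3LYP-D3(BJ)/def2-SVP in the gas phase, in free energy (low modes after Grimme, 1 M), above the reactant at its lowest located minimum.

Where does the step lead once the ring has closed?

The step has a reaction energy of -32.3 kcal/mol at B3LYP-D3(BJ)/def2-SVP in the gas phase, in electronic energy, between the minima at the two ends of the path.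

It also has a reaction energy of -42.0 kcal/mol at ωB97M-V/def2-TZVP//B3LYP-D3(BJ)/def2-SVP in the gas phase, in electronic energy, between the minima at the two ends of the path.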